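Given `CO[C:9](=[CH2:3])[CH2:7][O:2][C:8](N(C)C)=[S:5]>>CO[C:9]([CH2:3][S:5][C:8](N(C)C)=[O:2])=[CH2:7]`, what do the bond to be made, S5-C3, and the bond to be broken, O2-C7, do to the molecule on each side?

As drawn, from left to right, this step is a [3,3] rearrangement of an O-allylic thiono compound to the S-allylic thiolo compound, drawn as one step.

In the reactant `[CH2:3]=[C:9]([CH2:7][O:2][C:8](=[S:5])N(C)C)OC`, C8 carries a dimethylamino group, a double bond to the sulfur S5 and a single bond to the oxygen O2. O2 links C8 to the methylene carbon C7, and C7 is bonded to C9. C9 bears a methoxy group and a double bond to the terminal methylene carbon C3. In the product `[CH2:7]=[C:9]([CH2:3][S:5][C:8](=[O:2])N(C)C)OC`, the sulfur S5 links C8 to the methylene carbon C3, C3 is bonded to C9, and C7 is the terminal methylene carbon on C9, while O2 stands on C8 alone. On the product side S5-C3 is the new bond, between sulfur and carbon, and the carbon-oxygen bond O2-C7 is gone. S5-C8 drops to a single bond, and so does C9-C3. C8-O2 rises to a double bond, and so does C7-C9.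

Only the level of the energy changes: the geometries are those of B3LYP-D3(BJ)/def2-SVP; all energies are electronic energies in the gas phase; a reaction energy is the difference between the reactant and the product, each at its lowest located minimum. This step's reaction energy reads -12.1 kcal/mol at B3LYP-D3(BJ)/def2-SVP and -13.8 kcal/mol at ωB97M-V/def2-TZVP, a shift of -1.7 kcal/mol. In this class, with 344 steps counted, the shift has its median at -1.3 kcal/mol; -1.9 kcal/mol to -0.8 kcal/mol holds eight of ten; among those counted, this step lies inside that span. Given a further step of the class, the reaction energy at ωB97M-V/def2-TZVP is estimated as the one at B3LYP-D3(BJ)/def2-SVP less 1.3 kcal/mol; the margin is 0.6 kcal/mol, that span's farthest reach from its median; the margin tells how well the one level can stand in for the other in this class, not how accurate either is. This step by the rule: -12.1 kcal/mol less 1.3 kcal/mol comes to -13.4 kcal/mol, against -13.8 kcal/mol at ωB97M-V/def2-TZVP, a gap of 0.4 kcal/mol, inside the margin.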